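`C[C@@:5]1(c2cccc(F)c2)[CH:7]=[CH:1][O:2]1>>C/[C:5](c1cccc(F)c1)=[CH:7]/[CH:1]=[O:2]`

`C[C@@:5]1(C(F)F)[CH:7]=[CH:1][O:2]1>>C/[C:5](C(F)F)=[CH:7]/[CH:1]=[O:2]`

Each of the two reactions drawn here, read from left to right, is a four-electron ring opening of a 2H-oxete.

Same in both the 3-fluorophenyl member and the difluoromethyl member: the reactant is an oxete, a four-membered ring with one oxygen. Going round the ring, O2 is bonded to C1, C1 is double-bonded to C7, C7 is bonded to C5, and C5 is bonded back to O2. C5 is the saturated ring carbon and carries a methyl group in both members. C1 and C7 each carry one hydrogen.

The ring opens at O2-C5: that bond breaks, and no new atom pair gets bonded. O2-C1 rises to a double bond, C7-C5 rises to a double bond, and C1-C7 drops to a single bond.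

The one group that is changed stands on C5, directly on an atom that loses a bond. In the 3-fluorophenyl member it is a benzene ring with its fluorine meta to the point of attachment. In the difluoromethyl member it is a single carbon bearing two fluorines and one hydrogen.

Each product is an open-chain unsaturated aldehyde: C1 is the aldehyde carbon, O2 its oxygen, and the alkene C7-C5 stands next to it, with the methyl group and the changed group both on C5.

Either member's barrier starts from the reactant at its lowest located minimum; which barrier is the lower is said only for gaps over 1.0 kcal/mol; the geometries come from B3LYP-D3(BJ)/def2-SVP for both levels; the barriers are told in electronic energy, in the gas phase.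

The barriers at M06-2X/def2-TZVP are 29.3 kcal/mol for the 3-fluorophenyl member and 30.5 kcal/mol for the difluoromethyl member; the gap is 1.2 kcal/mol, and the lower barrier is the 3-fluorophenyl member's.

At ωB97M-V/def2-TZVP the barrier is 26.5 kcal/mol for the 3-fluorophenyl member and 27.7 kcal/mol for the difluoromethyl member: the 3-fluorophenyl member has the lower one, by 1.2 kcal/mol.

Between M06-2X/def2-TZVP and ωB97M-V/def2-TZVP the two barriers move by -2.8 kcal/mol (the 3-fluorophenyl member) and -2.8 kcal/mol (the difluoromethyl member): taken as the difluoromethyl member's barrier less the 3-fluorophenyl member's, the gap is +1.2 kcal/mol before the change and after, no move to the tenth.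

Taking the counted pairs of the class together, 368 pairs of 264 reactions, the sizes of the moves have these medians: 2.6 kcal/mol for a barrier, 0.2 kcal/mol for a gap; for eight of ten gaps the move is 0.4 kcal/mol or less; counted over the 296 pairs whose gap is called at M06-2X/def2-TZVP: the same order at ωB97M-V/def2-TZVP in 288, the other order in none, too close to call in 8; this pair is among those counted.

Should a further pair of this class come up, carry the gap over from M06-2X/def2-TZVP to ωB97M-V/def2-TZVP unchanged and allow 0.4 kcal/mol, which covers eight cases of ten; against a gap's 0.2 kcal/mol, a barrier's own median move is 2.6 kcal/mol: twice as much or more; these numbers are on the change of level alone, not on how true either level is.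

Here the gap moves by 0.0 kcal/mol and so lies within the 0.4 kcal/mol that eight of ten keep; the pair's order holds: the 3-fluorophenyl member has the lower barrier at M06-2X/def2-TZVP and at ωB97M-V/def2-TZVP.

How often such an estimate holds was counted on some computed cases of the class; for further cases it may hold less often.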